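`[CH:9]#[N+:6][S-:1].[CH2:4]=[CH2:7]`

The forecaster could see the structures, the list of bonds that change, the level, the medium and the question, but none of the computed numbers. Two bonds must form, C9-C4 and S1-C7. The product of the step is a five-membered ring. Neither molecule carries a substituent. Partner A is `[CH:9]#[N+:6][S-:1]`, which bears S1, N6 and C9, and partner B is `[CH2:4]=[CH2:7]`, which bears C4 and C7. Partner A is a chain of three heavy atoms, with C9 at one end, S1 at the other and N6 between them. Formally, N6 bears the plus charge and S1 the minus charge. Partner B is a double bond between C4 and C7.

What should the two forming bonds look like at the saddle point? The forecaster reasoned that sulfur is a large and soft atom with a long bond to carbon. S1-C7 should therefore be the longer distance. The forecaster expected the compact carbon end of partner A to give a shorter C9-C4.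

How high should the barrier be? The forecaster thought that partner A should bend easily and that its distortion should cost little. It reasoned that sulfur should raise the occupied orbital of partner A and that the frontier gap to partner B should be narrow. The forecaster inferred a single figure for the barrier from these two points.

Where on the path should the saddle point lie? The forecaster expected a strongly exothermic step from the trade of two pi bonds for two new single bonds. It concluded that the transition state should be early.

Now the climb itself. Unless something else is named, an energy here is an electronic energy with zero-point energy at ωB97X-D/def2-TZVP on geometries from B3LYP-D3(BJ)/def2-SVP in the gas phase, and a barrier is counted from the separated molecules. For this pair, the barrier in electronic energy with zero-point energy above the separated molecules in the gas phase, always with the saddle point and the minima on both sides as optimised at B3LYP-D3(BJ)/def2-SVP, comes to 5.1 kcal/mol at B3LYP-D3(BJ)/def2-SVP, 4.5 kcal/mol at B3LYP-D3(BJ)/6-31G(d), 4.2 kcal/mol at PBE0-D3(BJ)/def2-SVP, 9.4 kcal/mol at ωB97M-V/def2-TZVP and 10.2 kcal/mol at ωB97X-D/def2-TZVP. The blind forecast of 9.5 kcal/mol for the barrier in electronic energy with zero-point energy above the separated molecules at ωB97X-D/def2-TZVP//B3LYP-D3(BJ)/def2-SVP in the gas phase was 0.7 kcal/mol too low, which counts as a hit.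

What does each partner pay to reach the saddle point? The electronic distortion energy of partner B at B3LYP-D3(BJ)/def2-SVP in the gas phase, 2.8 kcal/mol, is smaller than that of partner A, 11.9 kcal/mol. Set against these costs is an electronic interaction energy of -11.4 kcal/mol between the two distorted partners at the transition state at B3LYP-D3(BJ)/def2-SVP in the gas phase. The frontier orbitals come next: the gap from the HOMO of partner B to the LUMO of partner A at B3LYP-D3(BJ)/def2-SVP, 6.9 eV, is larger than the gap from the HOMO of partner A to the LUMO of partner B at B3LYP-D3(BJ)/def2-SVP, 6.4 eV.

The energies so far belong to the isolated pair. What does a continuum of solvent do to the climb? Going from the gas phase to a conductor-like polarizable continuum model of toluene at B3LYP-D3(BJ)/def2-SVP, in electronic energy, raises the barrier, counted from the separated molecules, by 1.3 kcal/mol. Going from the gas phase to a conductor-like polarizable continuum model of acetonitrile at B3LYP-D3(BJ)/def2-SVP, in electronic energy, raises the barrier, counted from the separated molecules, by 2.4 kcal/mol.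

Where does the step end in energy? The calculation finds a reaction energy in electronic energy with zero-point energy between the separate, relaxed molecules of the two sides at ωB97X-D/def2-TZVP//B3LYP-D3(BJ)/def2-SVP in the gas phase that comes to -47.8 kcal/mol. And what is the shape of the path between the two ends? The path runs in one stage.

Next comes the geometry of the saddle point. The optimised structure has C9-C4 at 2.27 Å at the transition state. The forecast of 2.25 Å for C9-C4 was 0.02 Å too short, which counts as a hit. The other forming bond stands at S1-C7 at 2.83 Å. The forecast of 2.45 Å for S1-C7 was 0.38 Å too short. For scale, the path ends with C9-C4 at 1.52 Å at the product end of the path and S1-C7 at 1.86 Å.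

Distances leave one question open, and that concerns the electrons shared in each bond. By bond order is meant the Wiberg bond order in the IAO basis, by charge the IAO charge, at B3LYP-D3(BJ)/def2-SVP. The bond order of C9-C4 at the transition state, 0.27, and that of S1-C7, 0.24, are about the same. Beside them stand a bond order of 2.25 for C9-N6 at the transition state and a bond order of 1.72 for C4-C7. Does charge pass between the partners on the way up? The saddle point has a net charge of 0.00 e on partner A at the transition state and a net charge of 0.00 e on partner B at the transition state.

How far has the step come at this point? C9-C4 has covered 26% of the way to its product bond order at the transition state, and S1-C7 has covered 23% of the way to its product bond order. Averaged over the pair, the picture is this: the two forming bonds have made 25% of their change in bond order on average. The same structure has a synchronicity of 0.93 at the transition state. On the place of the saddle point along the path, the blind forecast that the transition state would be early holds: the saddle point is early.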